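We stand at the reactant end of the path, with every bond on the board as drawn: `CC(C)/[CH:7]=[S+:3]/[O-:4].Clc1cccc([CH:6]=[CH2:1])c1>>CC(C)[C@H:7]1[S:3][O:4][C@@H:6](c2cccc(Cl)c2)[CH2:1]1`.

The step drawn here, read from left to right, is a 1,3-dipolar cycloaddition of a sulfine (a thiocarbonyl oxide) to an alkene.

We take the left-hand partner, `CC(C)/[CH:7]=[S+:3]/[O-:4]`, on its own. C7 carries one hydrogen and an isopropyl group, and it is drawn with a double bond to S3. S3 bears a positive formal charge and is joined to O4, which bears a negative one. The other partner, `[CH2:1]=[CH:6]c1cccc(Cl)c1`, has its double bond between C1 and C6. C1 is the methylene end, and C6 carries one hydrogen and a benzene ring with chlorine in the meta position.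

Now we read the right-hand side. C7 is joined to C1 and O4 is joined to C6, so a ring of five atoms closes, running through C7, S3, O4, C6 and C1. Two bonds form, C7-C1 and O4-C6. In the same step, C7-S3 drops to a single bond, and so does C1-C6. The formal charges on S3 and O4 are gone from the drawing, and C7 and C6 are both stereocentres in the ring.

We fix our terms and then walk the path. Energies are given in electronic energy at B3LYP-D3(BJ)/def2-SVP in the gas phase, unless something else is named, and a barrier is counted from the complex of the two partners. By bond order is meant the Wiberg bond order in the IAO basis.

Our eyes stay on the pair C7 and C1 and the pair O4 and C6. Where does the transition state lie? The transition state lies at 38% of the stretch of the path in which the bonds change. We turn to C7-C1 and O4-C6 at that saddle point: 38% into the stretch of the path in which the bonds change, the electronic energy at B3LYP-D3(BJ)/def2-SVP in the gas phase stands at 14.6 kcal/mol above the complex of the two partners; C7-C1 is 2.10 Å long (bond order 0.46), O4-C6 is 2.47 Å long (0.19). The transition state in the calculation is endo, with the reacting atoms in a ring of five atoms.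

Is that saddle point early or late? Judged by how far the bond changes have come, the transition state is early.

How high is the barrier? The climb comes out as a 14.6 kcal/mol barrier in electronic energy above the complex of the two partners at B3LYP-D3(BJ)/def2-SVP in the gas phase. Beside it stands a 22.5 kcal/mol barrier in electronic energy above the complex of the two partners at ωB97M-V/def2-TZVP//B3LYP-D3(BJ)/def2-SVP in the gas phase.

Which of the two new bonds has come further at the saddle point? At the transition state, O4-C6 is less advanced than C7-C1.

Do the two new bonds change together or one after the other? Along the path C7-C1 changes before O4-C6.

At what stage does each of them reach its midpoint? C7-C1 reaches half of its change at 40% of the stretch of the path in which the bonds change, and O4-C6 reaches half of its change at 70% of that stretch.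

The path has a single stage.

We stay with C7-C1 and O4-C6 for one further point: 100% into the stretch of the path in which the bonds change, the electronic energy at B3LYP-D3(BJ)/def2-SVP in the gas phase stands at 22.5 kcal/mol below the complex of the two partners; C7-C1 is 1.55 Å long (bond order 0.99), O4-C6 is 1.55 Å long (0.87).

At 100% of that stretch the path is not yet at its end: the energy there lies 10.1 kcal/mol above the minimum at the product end of the path. The calculation gives a reaction energy of -32.6 kcal/mol in electronic energy between the minima at the two ends of the path at B3LYP-D3(BJ)/def2-SVP in the gas phase. Oxidised sulfur needs a larger basis than def2-SVP. This step's reaction energy is better taken from ωB97M-V/def2-TZVP, which on the same geometries gives -28.7 kcal/mol.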